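The step as drawn is `CC(=O)[C:1](C)(C)[C:6](=O)[N-:5][Cl:4]>>CC(=O)[C:1](C)(C)[N:5]=[C:6]=O.[Cl-:4]`. C1 carries two methyl groups and an acetyl group, and its fourth bond goes to C6, the carbonyl carbon of the amide. N5, next to C6, bears the formal negative charge and holds Cl4. Between the two sides, C1-C6 breaks, N5-Cl4 breaks and C1-N5 forms. C6-N5 rises to a double bond. Cl4 leaves as a chloride ion.

The step drawn here, read from left to right, is a Hofmann rearrangement of an N-haloamide anion to an isocyanate and a halide ion.

The height of a saddle point can be quoted in several ways. Which number is the barrier here? How much does it move with the kind of energy, with the level and with the medium?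

Start with one convention. Here the level is ωB97M-V/def2-TZVP//B3LYP-D3(BJ)/ma-def2-SVP (with p functions on hydrogen) in a conductor-like polarizable continuum model of water, energies are told in electronic energy and a barrier is measured from the reactant at its lowest located minimum, save where something else is named; the geometries were optimised in that medium too. On that footing the step has a barrier of 22.1 kcal/mol at ωB97M-V/def2-TZVP//B3LYP-D3(BJ)/ma-def2-SVP (with p functions on hydrogen) in a conductor-like polarizable continuum model of water, in electronic energy, above the reactant at its lowest located minimum.

What do the nuclear vibrations contribute? Zero-point energy is the vibrational energy that a molecule retains even in its lowest vibrational state. Once it is included, the step has a barrier of 20.3 kcal/mol at ωB97M-V/def2-TZVP//B3LYP-D3(BJ)/ma-def2-SVP (with p functions on hydrogen) in a conductor-like polarizable continuum model of water, in electronic energy with zero-point energy, above the reactant at its lowest located minimum.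

What does enthalpy make of the same saddle point? The step has a barrier of 20.6 kcal/mol at ωB97M-V/def2-TZVP//B3LYP-D3(BJ)/ma-def2-SVP (with p functions on hydrogen) in a conductor-like polarizable continuum model of water, in enthalpy, above the reactant at its lowest located minimum.

And free energy? With harmonic vibrations the step has a barrier of 19.8 kcal/mol at ωB97M-V/def2-TZVP//B3LYP-D3(BJ)/ma-def2-SVP (with p functions on hydrogen) in a conductor-like polarizable continuum model of water, in free energy (harmonic, 1 atm), above the reactant at its lowest located minimum.

Does the treatment of low modes move that figure? After Grimme the step has a barrier of 19.9 kcal/mol at ωB97M-V/def2-TZVP//B3LYP-D3(BJ)/ma-def2-SVP (with p functions on hydrogen) in a conductor-like polarizable continuum model of water, in free energy (low modes after Grimme, 1 atm), above the reactant at its lowest located minimum.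

Does the standard state move it? For the harmonic case the step has a barrier of 19.8 kcal/mol at ωB97M-V/def2-TZVP//B3LYP-D3(BJ)/ma-def2-SVP (with p functions on hydrogen) in a conductor-like polarizable continuum model of water, in free energy (harmonic, 1 M), above the reactant at its lowest located minimum. For the low modes after Grimme it has a barrier of 19.9 kcal/mol at ωB97M-V/def2-TZVP//B3LYP-D3(BJ)/ma-def2-SVP (with p functions on hydrogen) in a conductor-like polarizable continuum model of water, in free energy (low modes after Grimme, 1 M), above the reactant at its lowest located minimum.

Now keep the geometries and let the level vary. What does each level give? The barrier in electronic energy above the reactant at its lowest located minimum in a conductor-like polarizable continuum model of water, always with the saddle point and the minima on both sides as optimised at B3LYP-D3(BJ)/ma-def2-SVP (with p functions on hydrogen), comes to 14.0 kcal/mol at B3LYP-D3(BJ)/ma-def2-SVP (with p functions on hydrogen), 15.1 kcal/mol at B3LYP-D3(BJ)/def2-TZVP, 22.2 kcal/mol at M06-2X/def2-TZVP and 22.1 kcal/mol at ωB97M-V/def2-TZVP.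

What remains is the medium, again on fixed geometries. How does the barrier respond to a continuum? Going from the gas phase to a conductor-like polarizable continuum model of dichloromethane at B3LYP-D3(BJ)/ma-def2-SVP (with p functions on hydrogen), both on the geometries optimised in a conductor-like polarizable continuum model of water, in electronic energy, lowers the barrier, counted from the reactant at its lowest located minimum, by 3.3 kcal/mol. Beside that, going from the gas phase to a conductor-like polarizable continuum model of acetonitrile at B3LYP-D3(BJ)/ma-def2-SVP (with p functions on hydrogen), both on the geometries optimised in a conductor-like polarizable continuum model of water, in electronic energy, lowers the barrier, counted from the reactant at its lowest located minimum, by 4.0 kcal/mol. The third case is this: going from the gas phase to a conductor-like polarizable continuum model of water at B3LYP-D3(BJ)/ma-def2-SVP (with p functions on hydrogen), both on the geometries optimised in a conductor-like polarizable continuum model of water, in electronic energy, lowers the barrier, counted from the reactant at its lowest located minimum, by 4.1 kcal/mol.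

Where does the step lead? The path ends with a -45.7 kcal/mol reaction energy at B3LYP-D3(BJ)/ma-def2-SVP (with p functions on hydrogen) in a conductor-like polarizable continuum model of water, in electronic energy, between the minima at the two ends of the path. It also ends with a -38.3 kcal/mol reaction energy at ωB97M-V/def2-TZVP//B3LYP-D3(BJ)/ma-def2-SVP (with p functions on hydrogen) in a conductor-like polarizable continuum model of water, in electronic energy, between the minima at the two ends of the path.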